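Could you walk me through this step, from the two reactants to the product?

Gladly, and we start at the reactant end, with the structures and nothing else. The reaction as drawn is `CC(C)(Br)[C:5]#[CH:7].C1CO[BH:4]O1>>CC(C)(Br)[C:5](=[CH2:7])[B:4]1OCCO1`. The step drawn here, read from left to right, is a hydroboration of an alkyne by a free monomeric borane, boron and hydrogen adding to one side over four centres.

Take the left side slowly. The alkyne partner, `[CH:7]#[C:5]C(C)(C)Br`, has a triple bond between C5 and C7. C7 is the terminal carbon and carries one hydrogen of its own. C5 is the inner carbon, and its other neighbour is a carbon bearing a bromine and two methyl groups. The other partner, `[BH:4]1OCCO1`, holds a five-membered ring of two oxygens, two carbons and one boron. That boron is B4, and B4 carries the hydrogen H4.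

Read the right side of the arrow, `[CH2:7]=[C:5]([B:4]1OCCO1)C(C)(C)Br`, the same way. Here B4 is bonded to C5, the inner carbon, and the former H4 is bonded to C7, the terminal carbon, which now has two hydrogens. The bromine-bearing carbon stays on C5 and the ring stays on B4. Two bonds form, C5-B4 and C7-H4, and one breaks, B4-H4. C5-C7 is drawn triple on the left and double on the right.

Two conventions come ahead of any number. Unless something else is named, barriers are counted from the complex of the two partners and given in electronic energy, in the gas phase, at B3LYP-D3(BJ)/def2-SVP. Also, the bond orders are of Wiberg's kind, in the IAO basis.

Look at B4-H4, the bond that breaks, and at the gaps from C5 to B4 and from C7 to H4. At 2% of the stretch of the path in which the bonds change, the electronic energy at B3LYP-D3(BJ)/def2-SVP in the gas phase is 22.4 kcal/mol above the complex of the two partners, with C5-B4 at 2.42 Å (bond order 0.13), C7-H4 at 2.29 Å (0.00), B4-H4 at 1.20 Å (0.92).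

How high is the top of the climb? The calculation gives a barrier of 36.3 kcal/mol at B3LYP-D3(BJ)/def2-SVP in the gas phase, in electronic energy, above the complex of the two partners. Beside it stands a barrier of 37.8 kcal/mol at ωB97M-V/def2-TZVP//B3LYP-D3(BJ)/def2-SVP in the gas phase, in electronic energy, above the complex of the two partners.

Where does the transition state lie? The transition state comes at 51% of the stretch of the path in which the bonds change. Look there at B4 and H4 once more, and at the pairs C5 with B4 and C7 with the former H4. At 51% of the stretch of the path in which the bonds change, the electronic energy at B3LYP-D3(BJ)/def2-SVP in the gas phase is 36.3 kcal/mol above the complex of the two partners, with C5-B4 at 1.81 Å (bond order 0.48), C7-H4 at 1.71 Å (0.16), B4-H4 at 1.27 Å (0.66).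

From the point at 51% of that stretch the energy has 82.7 kcal/mol yet to fall to the minimum at the product end of the path. The calculation puts the step at a reaction energy of -46.4 kcal/mol at B3LYP-D3(BJ)/def2-SVP in the gas phase, in electronic energy, between the minima at the two ends of the path.

Which of the two new bonds has come further at the transition state? C5-B4 is further along than C7-H4 at the transition state. And is the transition state early or late? Early or late is judged here by the bond orders: on average the three forming and breaking bonds have come 32% of their way at the transition state (early under 40%, late over 60%), which makes it early; the place on the way, in per cent of the stretch, is a second measure. Along the path the bonds change in one stage.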